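`C/[N+:2]([CH2-:4])=[CH:8]\c1ccccc1.[CH:6]#[CH:9]>>C[N:2]1[CH2:4][CH:9]=[CH:6][C@@H:8]1c1ccccc1`

`C/[N+:2]([CH2-:4])=[CH:8]\[C:5](C)=O.[CH:6]#[CH:9]>>C[N:2]1[CH2:4][CH:9]=[CH:6][C@H:8]1[C:5](C)=O`

One class holds both reactions shown: taken from left to right as drawn, either one is a 1,3-dipolar cycloaddition of an azomethine ylide to an alkyne.

The one change between the two structures is the group on C8: the phenyl member carries a phenyl ring there, the acetyl member an acetyl group, joined through its carbonyl carbon C5. On the left-hand side of each reaction stand two molecules. One is the azomethine ylide, an open chain of C4, N2 and C8, with a methyl group on N2, a formal negative charge on the methylene end C4, a formal positive charge on N2, and a double bond from N2 to C8. The other is the alkyne, acetylene, with its triple bond C6-C9. On the right-hand side stands one neutral molecule, built on a five-membered ring of N2, C4, C9, C6 and C8. The new bonds are the same in both members: C8-C6 forms and C4-C9 forms. C8-N2 drops to a single bond, C6-C9 is a double bond where the left-hand side has a triple bond, and the two formal charges are gone. In both members the changed group stands directly on C8, an atom whose bonds change: on the left-hand side at the double-bonded end of the ylide, on the right-hand side on the ring carbon between N2 and C6.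

What is compared throughout is the electronic reaction energy in the gas phase; structures are not part of the comparison: reactants and products are those optimised at B3LYP-D3(BJ)/def2-SVP for both levels; lower means further towards the negative; at 1.0 kcal/mol or less apart, two reaction energies are too close to call; right-hand side less left-hand side, taken between the separate, relaxed molecules of the two sides: that is either member's reaction energy.

Taken at B3LYP-D3(BJ)/def2-SVP, the reaction energy is -85.1 kcal/mol in the phenyl member's case and -72.3 kcal/mol in the acetyl member's, so that the phenyl member lies 12.8 kcal/mol lower.

The phenyl member has a reaction energy of -89.6 kcal/mol at ωB97M-V/def2-TZVP, the acetyl member one of -75.9 kcal/mol; the difference comes to 13.7 kcal/mol, and the lower value belongs to the phenyl member.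

The acetyl member's reaction energy less the phenyl member's equals the energy of an exchange on paper, in which the acetyl member's reaction runs forwards and the phenyl member's backwards.

From B3LYP-D3(BJ)/def2-SVP to ωB97M-V/def2-TZVP, -4.5 kcal/mol is the shift of the phenyl member's reaction energy and -3.6 kcal/mol that of the acetyl member's: the difference goes from +12.8 kcal/mol to +13.7 kcal/mol, a change of 0.9 kcal/mol.

For 545 pairs from 374 reactions of the class, this change of level shifts a reaction energy by 3.6 kcal/mol and the difference within a pair by 0.8 kcal/mol, median sizes; in eight pairs out of ten the difference changes by at most 1.9 kcal/mol; ranking is possible at B3LYP-D3(BJ)/def2-SVP for 468 pairs: at ωB97M-V/def2-TZVP the ranking comes out the same in 447, opposite in none, too close to call in 21; that count includes this pair.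

On a further pair from this class, the difference at B3LYP-D3(BJ)/def2-SVP is kept as the estimate at ωB97M-V/def2-TZVP, with 1.9 kcal/mol either way covering eight cases out of ten; of the 468 ranked pairs the ranking survives in 447; one reaction energy alone shifts by 3.6 kcal/mol in the median, at least double the 0.8 kcal/mol of a difference; whether either level is right in itself, these counts do not say.

This pair's own difference changes by 0.9 kcal/mol between the two settings, within the rule's 1.9 kcal/mol; and the phenyl member keeps the lower reaction energy from B3LYP-D3(BJ)/def2-SVP to ωB97M-V/def2-TZVP.

How often such an estimate holds was counted on some computed cases of the class; for further cases it may hold less often.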